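In the reaction as drawn, `[CH:1]#[N+:7][CH2-:5].COB(OC)/[CH:2]=[CH:9]/C>>COB(OC)[C@@H:2]1[CH:1]=[N:7][CH2:5][C@H:9]1C`, a boron atom bearing two methoxy groups sits on C2 and a methyl group sits on C9; these two carbons are the ends of the alkene double bond, with the boron group and the methyl group trans across it. Each of the two carbons also carries one hydrogen. The other reactant is a chain of three atoms: C1 at one end bears one hydrogen and a triple bond to the nitrogen, N7 stands in the middle with a formal positive charge, and C5 at the other end is a methylene group with a formal negative charge. That chain carries no substituent beyond its hydrogens, so every group other than hydrogen in this reaction stands on the alkene.

The product shows which ends meet. C1 is bonded to C2, the carbon with boron, and C5 is bonded to C9, the carbon with the methyl group. The new bonds C1-C2 and C5-C9 close a five-membered ring made of C1, C2, C9, C5 and N7, and C2-C9 drops to a single bond. The chain's triple bond appears in the ring as a double bond to nitrogen, and both formal charges are gone from the product as drawn. Read around the ring, the boron group stands next to the doubly bonded carbon C1, the methyl group stands next to the methylene carbon C5, and C2 and C9 are neighbouring stereocentres. Boron, its two methoxy groups and the methyl group stay attached as drawn, so all the bond changes lie among the five ring atoms.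

What remains to be asked is how high the barrier to this ring closure stands. Energies are electronic, at B3LYP-D3(BJ)/def2-SVP; the barrier is counted from the complex of the two partners; each number in a solvent rests on single points at the gas-phase geometries and is set against the gas phase; 0.5 kcal/mol or less counts as about the same. The calculation gives a barrier of 8.6 kcal/mol in the gas phase for this step. With the conductor-like model, acetonitrile raises the barrier by 0.3 kcal/mol; toluene raises it by 0.2 kcal/mol: both count as about the same as in the gas phase. With SMD, acetonitrile raises the barrier by 0.5 kcal/mol; toluene raises it by 0.1 kcal/mol: both count as about the same as in the gas phase. The conductor-like model and SMD lie within 0.5 kcal/mol of each other in the barrier, for each solvent. Charges are IAO charges. The labelled atoms are C1 and C5 at the ends of the chain, N7 in its middle, and C2 and C9 of the alkene; at them C1-C2 and C5-C9 form and C2-C9 drops to a single bond. At the transition state the labelled atoms bear 0.16 e less charge, signs aside, than at the reactant end of the path. In every 100 steps computed alike whose labelled atoms bear over 0.10 e less charge, signs aside, at the transition state, acetonitrile in the conductor-like model lowers the barrier in 31, raises it in 31 and leaves it about the same in 38: this step belongs to the 38 with about the same barrier; in SMD acetonitrile leaves this step's barrier about the same.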